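The forecaster had before it the two drawn reactants, the drawn product and the list of bonds that change; it had no geometry, no energy and no bond order from any calculation. The reaction is `CC[C:3](C)=[N+:4]=[N-:7].COC[C:6]#[CH:8]>>CC[C@@:3]1(C)[N:4]=[N:7][C:6](COC)=[CH:8]1`. For the names used below, partner A is `CC[C:3](C)=[N+:4]=[N-:7]`, which bears C3, N4 and N7, and partner B is `[CH:8]#[C:6]COC`, which bears C6 and C8. Read off the drawings, C3 carries an ethyl and a methyl group and is joined to N4, which is joined to the terminal nitrogen N7. In the alkyne, C8 bears a hydrogen and C6 bears the methoxymethyl group. C3-C8 forms and N7-C6 forms, so a ring closes. The drawn product is a ring of five atoms with two adjacent nitrogens, and its C3 has four carbon or nitrogen neighbours and no hydrogen.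

From these structures alone, the forecaster reasoned that no bond is broken outright and that the step should therefore release much energy. A step of that kind, it reasoned, should have a saddle point that lies near the reactants. On the barrier, the forecaster argued that the two alkyl groups on C3 would make this carbon the nucleophilic end of the three-atom unit. The forecaster thought that the terminal alkyne carbon would be the end that receives it. The methoxymethyl group was expected to help the alkyne only by induction, so the forecaster expected no especially easy passage. The forecaster assumed that building a carbon with four substituents would add a cost of its own. On the geometry, the forecaster expected the carbon-carbon contact to be the tighter of the two at the saddle point, and it expected the nitrogen-carbon contact to remain the wider one. Both distances were expected to stand well beyond those of finished bonds.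

The geometry comes before the energies. In the calculation the reacting atoms form a ring of five atoms at the saddle point, and the path runs in one stage. The optimised saddle point has C3-C8 at 2.23 Å at the transition state. The forecast of 2.25 Å for C3-C8 came out 0.02 Å too long, which counts as a hit. For reference, the same contact ends as C3-C8 at 1.50 Å at the product end of the path. The other new contact appears as N7-C6 at 2.40 Å at the transition state. On that distance, the forecast of 2.55 Å for N7-C6 came out 0.15 Å too long, which counts as a hit. It ends as N7-C6 at 1.44 Å at the product end of the path.

The height of the saddle point needs a convention: what follows is electronic energy at ωB97M-V/def2-TZVP on geometries from B3LYP-D3(BJ)/def2-SVP in the gas phase wherever nothing else is named, with each barrier counted from the separated molecules. The calculation gives a barrier in electronic energy above the separated molecules at ωB97M-V/def2-TZVP//B3LYP-D3(BJ)/def2-SVP in the gas phase that comes to 9.3 kcal/mol. The blind forecast of 15.0 kcal/mol for the barrier in electronic energy above the separated molecules at ωB97M-V/def2-TZVP//B3LYP-D3(BJ)/def2-SVP in the gas phase came out 5.7 kcal/mol too high. The overall change is computed as a reaction energy of -62.0 kcal/mol in electronic energy between the separate, relaxed molecules of the two sides at ωB97M-V/def2-TZVP//B3LYP-D3(BJ)/def2-SVP in the gas phase.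

What remains is how much bonding has changed at the saddle point, and here the bond orders are of Wiberg's kind, in the IAO basis and the charges are IAO charges, at B3LYP-D3(BJ)/def2-SVP. Between the two partners, partner A has given up 0.13 e of charge at the transition state. For the new bonds individually, C3-C8 has covered 29% of the way to its product bond order at the transition state, and N7-C6 has covered 19% of the way to its product bond order. As a single figure, the two forming bonds have made 24% of their change in bond order on average. As to the position of the saddle point along the path, the blind forecast that the transition state would be early holds: the saddle point is early.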